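I start with the drawing: `CO[C:9](=O)[C@:7]1(C)[CH:5]=[CH:1][C:3](C=O)=[CH:6]1>>CO[C:9](=O)[C@@H:6]1[C:7](C)=[CH:5][CH:1]=[C:3]1C=O`. C7 carries two groups, a methyl group and the ester group, and C9 is the ester's carbonyl carbon. One neighbour of C7 is C6, a ring carbon with one hydrogen. C6 is double-bonded to C3, and C3 bears the formyl group. The other neighbour of C7 is C5, which is double-bonded to C1. The ring has five atoms, all carbon.

Now the change. C9-C7 breaks. C9-C6 forms, so the ester group moves one ring position along. C7-C5 rises to a double bond, and so does C3-C1. C6-C3 drops to a single bond, and so does C1-C5. As drawn, from left to right, this step is a [1,5]-sigmatropic shift of an acyl group around a cyclopentadiene ring.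

What height should this climb have? The forecaster reasoned that C9 was an electrophilic carbon. Its carbonyl should accept electron density from the diene terminus. The forecaster thought that trigonal C9 could keep partial bonding to both ring carbons. The formyl group on C3 should make C6 a somewhat weaker donor. That should offset the advantage slightly.

And the energy of the step? The forecaster assumed that methyl and ester on one tetrahedral carbon would cost energy in the reactant. A methyl group on a double bond should stabilise that alkene in the product. The formyl group would stay conjugated in both isomers. So the step should run downhill.

I turn to the calculation. Unless something else is named, an energy here is an electronic energy at ωB97M-V/def2-TZVP on geometries from B3LYP-D3(BJ)/def2-SVP in the gas phase and a barrier is counted from the reactant at its lowest located minimum. For this saddle point I get a barrier that comes to 28.3 kcal/mol in electronic energy above the reactant at its lowest located minimum at ωB97M-V/def2-TZVP//B3LYP-D3(BJ)/def2-SVP in the gas phase. The blind forecast of 24.0 kcal/mol for the barrier in electronic energy above the reactant at its lowest located minimum at ωB97M-V/def2-TZVP//B3LYP-D3(BJ)/def2-SVP in the gas phase turned out 4.3 kcal/mol too low.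

Does the choice of level move that number? Keeping the structures of the saddle point and of the minima on both sides as B3LYP-D3(BJ)/def2-SVP gave them, the barrier in electronic energy above the reactant at its lowest located minimum in the gas phase is 25.4 kcal/mol at B3LYP-D3(BJ)/def2-SVP, 26.4 kcal/mol at B3LYP-D3(BJ)/def2-TZVP, 26.6 kcal/mol at M06-2X/def2-TZVP, 24.3 kcal/mol at PBE0-D3(BJ)/def2-TZVP and 28.3 kcal/mol at ωB97M-V/def2-TZVP. I hold each value against the level that made the geometries. In electronic energy in the gas phase, the change from B3LYP-D3(BJ)/def2-SVP to B3LYP-D3(BJ)/def2-TZVP//B3LYP-D3(BJ)/def2-SVP moves the barrier, counted from the reactant at its lowest located minimum, by 1.0 kcal/mol: the two values count as about the same. Next, in electronic energy in the gas phase, the change from B3LYP-D3(BJ)/def2-SVP to M06-2X/def2-TZVP//B3LYP-D3(BJ)/def2-SVP raises the barrier, counted from the reactant at its lowest located minimum, by 1.2 kcal/mol. I finish this comparison with one more: in electronic energy in the gas phase, the change from B3LYP-D3(BJ)/def2-SVP to PBE0-D3(BJ)/def2-TZVP//B3LYP-D3(BJ)/def2-SVP lowers the barrier, counted from the reactant at its lowest located minimum, by 1.1 kcal/mol.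

Where does the step lead? The path ends with a -7.9 kcal/mol reaction energy in electronic energy between the minima at the two ends of the path at ωB97M-V/def2-TZVP//B3LYP-D3(BJ)/def2-SVP in the gas phase. I also note a -9.6 kcal/mol reaction energy in electronic energy between the minima at the two ends of the path at B3LYP-D3(BJ)/def2-SVP in the gas phase. The step has a -5.9 kcal/mol reaction energy in electronic energy between the reactant and the product, each at its lowest located minimum at ωB97M-V/def2-TZVP//B3LYP-D3(BJ)/def2-SVP in the gas phase. The blind forecast of -4.0 kcal/mol for the reaction energy in electronic energy between the reactant and the product, each at its lowest located minimum at ωB97M-V/def2-TZVP//B3LYP-D3(BJ)/def2-SVP in the gas phase turned out 1.9 kcal/mol too high, which counts as a hit.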